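Start with the drawing: `[CH:4]#[N+:6][CH2-:9].C[C:8]#[C:7]c1cccc(Cl)c1>>C[C:8]1=[C:7](c2cccc(Cl)c2)[CH2:9][N:6]=[CH:4]1`. The small molecule on the left carries nothing on its carbons but hydrogen: one on C4 and two on C9, with N6 between them bearing the plus charge and C9 the minus charge. The alkyne is lopsided. A methyl group sits on C8, and a chlorophenyl ring, chlorine in the meta position, sits on C7. The step drawn here, read from left to right, is a 1,3-dipolar cycloaddition of a nitrile ylide to an alkyne.

Two bonds form, C4-C8 and C9-C7. That ties the methyl-bearing carbon to C4 and the ring-bearing carbon to C9. C8-C7, a triple bond in the alkyne, is a double bond in the product, and so is C4-N6, a triple bond in the nitrile ylide. The product is a five-membered ring with one nitrogen in it.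

The saddle point and the minima on both sides were optimised at B3LYP-D3(BJ)/def2-SVP. Two other levels were then applied as single points on those geometries. How high is the barrier at the geometry's own level? What do the two single points give for it? And how far does each stand from the first number?

What follows is electronic energy at B3LYP-D3(BJ)/def2-SVP in the gas phase wherever nothing else is named, with each barrier counted from the separated molecules. The calculation starts us off with a barrier of 7.6 kcal/mol in electronic energy above the separated molecules at B3LYP-D3(BJ)/def2-SVP in the gas phase. The first single point returns a barrier of 8.1 kcal/mol in electronic energy above the separated molecules at M06-2X/6-31G(d)//B3LYP-D3(BJ)/def2-SVP in the gas phase. The second single point returns a barrier of 10.4 kcal/mol in electronic energy above the separated molecules at ωB97X-D/6-311+G(d,p)//B3LYP-D3(BJ)/def2-SVP in the gas phase.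

A chemist planning this step also asks about the whole journey from the two starting molecules to the ring. For that journey the geometry's own level arrives at a -89.8 kcal/mol reaction energy in electronic energy between the separate, relaxed molecules of the two sides at B3LYP-D3(BJ)/def2-SVP in the gas phase. The first single point comes to a -96.3 kcal/mol reaction energy in electronic energy between the separate, relaxed molecules of the two sides at M06-2X/6-31G(d)//B3LYP-D3(BJ)/def2-SVP in the gas phase. The second comes to a -94.5 kcal/mol reaction energy in electronic energy between the separate, relaxed molecules of the two sides at ωB97X-D/6-311+G(d,p)//B3LYP-D3(BJ)/def2-SVP in the gas phase.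

Back to the barrier, and to the gap between each single point and the starting number. Taking the first single point, going from B3LYP-D3(BJ)/def2-SVP to M06-2X/6-31G(d)//B3LYP-D3(BJ)/def2-SVP, in electronic energy in the gas phase, moves the barrier, counted from the separated molecules, by 0.5 kcal/mol, which counts as about the same. Taking the second, going from B3LYP-D3(BJ)/def2-SVP to ωB97X-D/6-311+G(d,p)//B3LYP-D3(BJ)/def2-SVP, in electronic energy in the gas phase, raises the barrier, counted from the separated molecules, by 2.8 kcal/mol.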